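Start with the bonds, class: one bond has to be made in `CCc1cc(C)[n:7][c:9]([N:6]=[N+:3]=[N-:1])c1>>CCc1cc(C)[n:7]2[c:9](c1)[n:6][n:3][n:1]2`, and that bond is N7-N1. As drawn, nothing has to be broken outright. Which atoms are we talking about? N7 is the ring nitrogen next to C9, and C9 carries the azide chain N6, N3, N1. N1, the end of that chain, carries the negative formal charge, and N3 carries the positive one. N1 is the atom that closes onto N7. C9-N6, drawn as a single bond in the reactant, gains double-bond character, while N6-N3, drawn as a double bond, loses some. And what does the product look like? It has a new ring of five atoms, fused to the six-membered ring of the reactant. The ethyl and methyl groups stay where they are, on the six-membered ring. As drawn, from left to right, this step is an azide-tetrazole ring closure.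

Now, where do the structures come from? The saddle point and the minima on both sides were optimised at B3LYP-D3(BJ)/def2-SVP in the gas phase. Call that the geometry's own level. The three other levels here, M06-2X/def2-TZVP, ωB97M-V/def2-TZVP and ωB97X-D/def2-SVP, are single points on those structures. That leaves you with open questions. How high is the saddle point above the reactant? How far does that figure differ from level to level? And where does the product lie against the reactant? One convention before any number: the level is B3LYP-D3(BJ)/def2-SVP in the gas phase, the energies are given in electronic energy and a barrier is counted from the reactant at its lowest located minimum, unless something else is named.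

Take the shifts ahead of the barriers. What does the first of the three single-point levels do? Set against B3LYP-D3(BJ)/def2-SVP, M06-2X/def2-TZVP//B3LYP-D3(BJ)/def2-SVP raises the barrier, counted from the reactant at its lowest located minimum, by 3.2 kcal/mol; both barriers are in electronic energy in the gas phase. Next comes a second level with that basis set: set against B3LYP-D3(BJ)/def2-SVP, ωB97M-V/def2-TZVP//B3LYP-D3(BJ)/def2-SVP moves the barrier, counted from the reactant at its lowest located minimum, by 0.2 kcal/mol: the two values count as about the same; both barriers are in electronic energy in the gas phase. The last one shares its basis set with the geometry's own level: set against B3LYP-D3(BJ)/def2-SVP, ωB97X-D/def2-SVP//B3LYP-D3(BJ)/def2-SVP raises the barrier, counted from the reactant at its lowest located minimum, by 1.3 kcal/mol; both barriers are in electronic energy in the gas phase.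

And the barriers themselves? Keep the order, and begin from the reference, which is a 19.5 kcal/mol barrier above the reactant at its lowest located minimum, in electronic energy at B3LYP-D3(BJ)/def2-SVP in the gas phase. The first single-point level gives a 22.7 kcal/mol barrier above the reactant at its lowest located minimum, in electronic energy at M06-2X/def2-TZVP//B3LYP-D3(BJ)/def2-SVP in the gas phase. The second gives a 19.3 kcal/mol barrier above the reactant at its lowest located minimum, in electronic energy at ωB97M-V/def2-TZVP//B3LYP-D3(BJ)/def2-SVP in the gas phase. Your third entry is a 20.8 kcal/mol barrier above the reactant at its lowest located minimum, in electronic energy at ωB97X-D/def2-SVP//B3LYP-D3(BJ)/def2-SVP in the gas phase.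

Now turn to the far end of the step, the product with its new ring, and go through the levels once more. The reference value is a reaction energy of -0.9 kcal/mol between the reactant and the product, each at its lowest located minimum, in electronic energy at B3LYP-D3(BJ)/def2-SVP in the gas phase. Next on your list comes a reaction energy of -4.1 kcal/mol between the reactant and the product, each at its lowest located minimum, in electronic energy at M06-2X/def2-TZVP//B3LYP-D3(BJ)/def2-SVP in the gas phase. Then comes a reaction energy of -6.2 kcal/mol between the reactant and the product, each at its lowest located minimum, in electronic energy at ωB97M-V/def2-TZVP//B3LYP-D3(BJ)/def2-SVP in the gas phase. The last entry is a reaction energy of -5.0 kcal/mol between the reactant and the product, each at its lowest located minimum, in electronic energy at ωB97X-D/def2-SVP//B3LYP-D3(BJ)/def2-SVP in the gas phase.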